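The reactant `CCOC(=O)[C:5](=[O:7])[CH2:1][Si:6](C)(C)C` is an ethyl ester whose carbonyl carbon is bonded directly to a ketone carbon, C5. C5 holds O7 by a double bond and is joined on its other side to the methylene carbon C1. C1 carries two hydrogens and the silicon atom Si6, and Si6 bears three methyl groups, which makes up a trimethylsilyl group. The atoms Si6, C1, C5 and O7 form an open chain of four atoms, with silicon at one end and oxygen at the other. The product `CCOC(=O)[C:5]([O:7][Si:6](C)(C)C)=[CH2:1]` is a silyl enol ether of the same ethyl ester. The step drawn here, read from left to right, is a 1,3-shift of a silyl group from carbon to oxygen. Si6-O7 is the new bond on the product side, and Si6-C1 is the bond that is gone. C5-O7 drops to a single bond, and C1-C5 rises to a double bond. O7 now bridges C5 and Si6 as the oxygen of the silyl ether. C1 becomes the terminal methylene end of the alkene. C5 becomes its inner alkene carbon, and it carries O7 and the ester carbonyl carbon. The energies are electronic, in the gas phase; the two levels differ in how the energy is computed, not in the structures: the geometries are those of B3LYP-D3(BJ)/def2-SVP; by reaction energy is meant the difference between the reactant and the product, each at its lowest located minimum. From B3LYP-D3(BJ)/def2-SVP to ωB97M-V/def2-TZVP this step's reaction energy goes from -13.4 kcal/mol to -13.7 kcal/mol; that is a shift of -0.3 kcal/mol. For this class (203 counted steps), the shift has its median at -1.8 kcal/mol; -2.6 kcal/mol to -0.4 kcal/mol holds eight of ten; this step, one of those counted, lies over that span. For a further step in this class, the estimate of the reaction energy at ωB97M-V/def2-TZVP is the value at B3LYP-D3(BJ)/def2-SVP less 1.8 kcal/mol; 1.4 kcal/mol is the margin, that span's farthest reach from its median; it is the shift's spread that the margin measures: how near either level comes to the true value is another matter. For this step the rule yields -13.4 kcal/mol less 1.8 kcal/mol, that is -15.2 kcal/mol; the calculation at ωB97M-V/def2-TZVP has -13.7 kcal/mol; the difference, 1.5 kcal/mol, is outside the margin.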